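Let us begin with what sits on the reacting atoms. In `O=[C:9]=[C:1](F)F`, C1 carries two fluorines, and C9, its double-bonded neighbour, carries the oxygen. In `CCOC(=O)[C:7]#[CH:8]`, C7 carries the ester group and C8 carries one hydrogen, with a triple bond between the two. We write the whole step across the board: `O=[C:9]=[C:1](F)F.CCOC(=O)[C:7]#[CH:8]>>CCOC(=O)[C:7]1=[CH:8][C:9](=O)[C:1]1(F)F`.

The step drawn here, read from left to right, is a [2+2] cycloaddition of a ketene with an alkyne to a cyclobutenone.

Now we read the labels. Two bonds form, C1-C7 and C9-C8, and a ring of four carbons closes. C1-C9 drops to a single bond, and C8-C7, drawn triple on the left, is drawn double on the right. In the product C1 keeps both fluorines, C9 keeps its oxygen, C7 keeps the ester group and C8 keeps its hydrogen. The carbon with the fluorines is now bonded to the carbon with the ester group.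

The saddle point and the minima on both sides are optimised at B3LYP-D3(BJ)/def2-SVP in gas phase, and every other level here is a single point on those structures. How high is the barrier at the level of the geometry? What do the single points give for this same saddle point, and how large is the shift at each of them?

Energies are given in electronic energy at B3LYP-D3(BJ)/def2-SVP in the gas phase and a barrier is counted from the separated molecules, unless something else is named. For the saddle point, the calculation gives a 5.3 kcal/mol barrier at B3LYP-D3(BJ)/def2-SVP in the gas phase, in electronic energy, above the separated molecules. What does M06-2X/6-31G(d) make of these structures? On those geometries the calculation yields a 7.5 kcal/mol barrier at M06-2X/6-31G(d)//B3LYP-D3(BJ)/def2-SVP in the gas phase, in electronic energy, above the separated molecules. And M06-2X/6-311+G(d,p), with its other basis set? Here we write down a 9.8 kcal/mol barrier at M06-2X/6-311+G(d,p)//B3LYP-D3(BJ)/def2-SVP in the gas phase, in electronic energy, above the separated molecules. What about ωB97M-V/def2-TZVP? On the board goes a 10.7 kcal/mol barrier at ωB97M-V/def2-TZVP//B3LYP-D3(BJ)/def2-SVP in the gas phase, in electronic energy, above the separated molecules.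

Now the two ends of the step, in the same order of levels. Our list of reaction energies opens with a -74.3 kcal/mol reaction energy at B3LYP-D3(BJ)/def2-SVP in the gas phase, in electronic energy, between the separate, relaxed molecules of the two sides. Beneath it we place a -77.3 kcal/mol reaction energy at M06-2X/6-31G(d)//B3LYP-D3(BJ)/def2-SVP in the gas phase, in electronic energy, between the separate, relaxed molecules of the two sides. The next line holds a -72.5 kcal/mol reaction energy at M06-2X/6-311+G(d,p)//B3LYP-D3(BJ)/def2-SVP in the gas phase, in electronic energy, between the separate, relaxed molecules of the two sides. The list closes with a -74.1 kcal/mol reaction energy at ωB97M-V/def2-TZVP//B3LYP-D3(BJ)/def2-SVP in the gas phase, in electronic energy, between the separate, relaxed molecules of the two sides.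

We return to the barrier and set each single point against the level of the geometry. In electronic energy in the gas phase, the change from B3LYP-D3(BJ)/def2-SVP to M06-2X/6-31G(d)//B3LYP-D3(BJ)/def2-SVP raises the barrier, counted from the separated molecules, by 2.2 kcal/mol. What is the shift for the other basis set? In electronic energy in the gas phase, the change from B3LYP-D3(BJ)/def2-SVP to M06-2X/6-311+G(d,p)//B3LYP-D3(BJ)/def2-SVP raises the barrier, counted from the separated molecules, by 4.5 kcal/mol. And how large is it for the one level still open? In electronic energy in the gas phase, the change from B3LYP-D3(BJ)/def2-SVP to ωB97M-V/def2-TZVP//B3LYP-D3(BJ)/def2-SVP raises the barrier, counted from the separated molecules, by 5.4 kcal/mol.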